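`[CH:8]#[N+:7][O-:3].COC(=O)[C:9]1=[CH:2]CCC1=O`

What does exchanging the group on C9 do to the addition of `[CH:8]#[N+:7][O-:3]` to the cyclopentenone ring, with `COC(=O)[C:9]1=[CH:2]CCC1=O` as the methoxycarbonyl member and `CC1=CCCC1=O` as the methyl member?

Both ring partners are drawn with a ring of five carbon atoms. C9 is doubly bonded to C2, and C9 is also bonded to the ketone carbon of the ring. C2 carries one hydrogen and a ring methylene carbon. The group that varies stands directly on C9: a methoxycarbonyl group, with a carbonyl carbon of its own bonded to C9, in one member, and a methyl group in the other. The ketone carbon stays the same in both members and stands next to C9.

The small partner has its carbon C8 and its oxygen O3 at the two ends of the chain through N7. C8-C9 forms and O3-C2 forms, C8-N7 drops to a double bond, and C9-C2 drops to a single bond. C9 is therefore an atom that gains a bond, and the varied group sits on a reacting atom. A new ring of five atoms, made up of C8, N7, O3, C2 and C9, closes onto the carbocycle, giving `COC(=O)[C@]12C=NO[C@H]1CCC2=O` and `C[C@]12C=NO[C@H]1CCC2=O`.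

Three things are open. How high is the barrier in each member? How far has each new bond come at the transition state? Where does each step end?

For the energies, barriers are counted from the separated molecules; unless something else is named they are given in electronic energy, in the gas phase, at ωB97M-V/def2-TZVP//B3LYP-D3(BJ)/def2-SVP. In the calculation, going from the methyl member to the methoxycarbonyl member lowers the barrier in electronic energy above the separated molecules at ωB97M-V/def2-TZVP//B3LYP-D3(BJ)/def2-SVP in the gas phase by 3.4 kcal/mol, from 14.7 kcal/mol to 11.3 kcal/mol.

Now the two transition states. In both, the reacting atoms form a ring of five atoms, and in the methoxycarbonyl structure the ester carbonyl group is turned s-cis to the reacting C9-C2 double bond. For the progress of the bonds, the bond orders are of Wiberg's kind, in the IAO basis, at B3LYP-D3(BJ)/def2-SVP. The bond to ask about at the outset is C8-C9, on the atom that carries the group, and the next is O3-C2, at the other end of the former double bond. Here the two members are about the same in the mean share of their change in bond order that the two forming bonds have made, the share of its change in bond order that C8-C9 has made, the share of its change in bond order that O3-C2 has made and the synchronicity, all at the transition state. Within the methoxycarbonyl member, O3-C2 and C8-C9 are about equally far along at the transition state of the methoxycarbonyl member. As for the place on the path, the transition state is early in both members.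

Next comes the end of the step: the reaction energy in electronic energy between the separate, relaxed molecules of the two sides at ωB97M-V/def2-TZVP//B3LYP-D3(BJ)/def2-SVP in the gas phase for the methoxycarbonyl member, -46.0 kcal/mol, is lower than that for the methyl member, -43.8 kcal/mol.

The two barriers can also be set side by side with the method of the geometries: the barrier in electronic energy above the separated molecules at B3LYP-D3(BJ)/def2-SVP in the gas phase for the methyl member, 10.6 kcal/mol, is higher than that for the methoxycarbonyl member, 7.4 kcal/mol.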